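I start with the groups. In `[CH2:2]=[N+:3]1CCC(=O)[N-:7]1` the methylene carbon C2 stands on the positively charged N3, and N3 is bonded to the negatively charged N7. The other ring neighbour of N7 is a carbonyl carbon, and two ring methylene groups lead from that carbon back to N3. In `[CH2:9]=[CH:6]C1CCC1` the cyclobutyl group stands on C6, and C9 is the methylene end of the double bond.

Now the whole step: `O=C1CC[N+:3](=[CH2:2])[N-:7]1.C1CC([CH:6]=[CH2:9])C1>>O=C1CC[N:3]2[CH2:2][C@@H:6](C3CCC3)[CH2:9][N:7]12`.

The step drawn here, read from left to right, is a 1,3-dipolar cycloaddition of an azomethine imine to an alkene.

I read the changes off the drawing. Two bonds form: C2-C6 and N7-C9. C2-N3 drops to a single bond, and C6-C9 drops to a single bond. The two nitrogens stay bonded to each other. C6 keeps its cyclobutyl group and is a stereocentre in the drawn product.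

The saddle point between the two sides has the endo shape. It and the minima on both sides were optimised at B3LYP-D3(BJ)/def2-SVP, and every other level here is a single point on those geometries. So I have my questions. How high is the barrier? What is the reaction energy? What does each other level give for these two quantities, and by how much does its barrier differ?

Here the level is B3LYP-D3(BJ)/def2-SVP in the gas phase, energies are told in electronic energy and a barrier is measured from the separated molecules, save where something else is named. The calculation yields a barrier of 6.1 kcal/mol in electronic energy above the separated molecules at B3LYP-D3(BJ)/def2-SVP in the gas phase for this step. For the two sides I note a -43.1 kcal/mol reaction energy in electronic energy between the separate, relaxed molecules of the two sides at B3LYP-D3(BJ)/def2-SVP in the gas phase. These are my reference values.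

I take PBE0-D3(BJ)/def2-SVP next: same basis set, another functional. This single point gives the step a barrier of 4.4 kcal/mol in electronic energy above the separated molecules at PBE0-D3(BJ)/def2-SVP//B3LYP-D3(BJ)/def2-SVP in the gas phase. With B3LYP-D3(BJ)/def2-SVP as the reference, PBE0-D3(BJ)/def2-SVP//B3LYP-D3(BJ)/def2-SVP gives a barrier, counted from the separated molecules, that is 1.7 kcal/mol lower, in electronic energy in the gas phase. The two sides are separated by a -52.5 kcal/mol reaction energy in electronic energy between the separate, relaxed molecules of the two sides at PBE0-D3(BJ)/def2-SVP//B3LYP-D3(BJ)/def2-SVP in the gas phase.

Now ωB97M-V/def2-TZVP: another functional and another basis set. Here the step has a barrier of 10.7 kcal/mol in electronic energy above the separated molecules at ωB97M-V/def2-TZVP//B3LYP-D3(BJ)/def2-SVP in the gas phase. For the two sides I write down a -45.4 kcal/mol reaction energy in electronic energy between the separate, relaxed molecules of the two sides at ωB97M-V/def2-TZVP//B3LYP-D3(BJ)/def2-SVP in the gas phase. With B3LYP-D3(BJ)/def2-SVP as the reference, ωB97M-V/def2-TZVP//B3LYP-D3(BJ)/def2-SVP gives a barrier, counted from the separated molecules, that is 4.6 kcal/mol higher, in electronic energy in the gas phase.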